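`[CH:9]#[N+:1][CH2-:6].C[C:4]([N+](=O)[O-])=[CH2:3]`

As drawn, C4 of the alkene carries a methyl group and one other group, nitro in `[CH2:3]=[C:4](C)[N+](=O)[O-]` and formyl in `[CH2:3]=[C:4](C)C=O`, while C3 is a bare methylene end in both. The other reactant, `[CH:9]#[N+:1][CH2-:6]`, is the same in both members, and C9 and C6 are its reacting ends. Two bonds form, C9-C3 and C6-C4, while C3-C4 drops to a single bond and C9-N1 drops from a triple to a double bond. The group that varies stands directly on C4, an atom that gains a bond, and C3 lies next to it.

The forecaster reasoned that the varied group would decide the comparison. It expected both groups to lower the empty orbital of the alkene. The forecaster judged that the nitro group would be the stronger acceptor of the two. It expected that group to pull more charge out of the alkene and to depress the orbital further. The forecaster reasoned that a smaller frontier gap with the nucleophilic partner would give a lower barrier. It expected the broader nitro group to offset that advantage slightly. The forecaster concluded that the nitro member would have the lower barrier, and it guessed a figure for the gap.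

Barriers are counted from the separated molecules; unless something else is named they are given in electronic energy, in the gas phase, at ωB97M-V/def2-TZVP//B3LYP-D3(BJ)/def2-SVP. On the direction of the effect, the blind forecast that the nitro member would have the lower barrier holds: the barrier in electronic energy above the separated molecules at ωB97M-V/def2-TZVP//B3LYP-D3(BJ)/def2-SVP in the gas phase for the nitro member, 0.8 kcal/mol, is lower than that for the formyl member, 2.7 kcal/mol. The blind forecast of 2.0 kcal/mol for the gap by which the nitro member would lie below the other, both barriers taken in electronic energy above the separated molecules at ωB97M-V/def2-TZVP//B3LYP-D3(BJ)/def2-SVP in the gas phase, came out 0.1 kcal/mol too large, which counts as a hit. Stated as a difference between the pair, the barrier in electronic energy above the separated molecules at ωB97M-V/def2-TZVP//B3LYP-D3(BJ)/def2-SVP in the gas phase of the nitro member lies 1.9 kcal/mol below that of the formyl member.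

What do the two transition states look like? The varied group stands on C4. The bond to ask about next is C6-C4, the new bond at that carbon. C6-C4 at the transition state of the nitro member, 2.76 Å, is longer than that bond at the transition state of the formyl member, 2.69 Å. Then comes C9-C3, the new bond at the methylene end. C9-C3 at the transition state of the formyl member, 2.30 Å, is longer than that bond at the transition state of the nitro member, 2.26 Å. Inside each transition state the two new bonds can also be set against each other. C9-C3 at the transition state of the nitro member, 2.26 Å, is shorter than C6-C4, 2.76 Å, and C9-C3 at the transition state of the formyl member, 2.30 Å, is shorter than C6-C4, 2.69 Å.

The progress of the bonds needs a definition: the bond orders are of Wiberg's kind, in the IAO basis, at B3LYP-D3(BJ)/def2-SVP. The two members are about the same in the share of its change in bond order that C9-C3 has made and the share of its change in bond order that C6-C4 has made, all at the transition state, and the transition state is early in both members. Where the step ends is a separate matter: the reaction energy in electronic energy between the separate, relaxed molecules of the two sides at ωB97M-V/def2-TZVP//B3LYP-D3(BJ)/def2-SVP in the gas phase for the nitro member, -77.6 kcal/mol, is lower than that for the formyl member, -72.7 kcal/mol. One other comparison of the barriers remains: the barrier in electronic energy above the separated molecules at B3LYP-D3(BJ)/def2-SVP in the gas phase for the formyl member, -0.7 kcal/mol, is higher than that for the nitro member, -2.8 kcal/mol.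

How does the barrier in this pair stand beside the C6-C4 distance at the transition state?

In this pair the lower barrier in electronic energy above the separated molecules at ωB97M-V/def2-TZVP//B3LYP-D3(BJ)/def2-SVP in the gas phase goes with the longer C6-C4 distance at the transition state.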